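`COC(=O)c1ccc([CH2:4][CH2:2][O:7][CH:5]=[O:9])cc1>>COC(=O)c1ccc([CH:4]=[CH2:2])cc1.[O:7]=[CH:5][OH:9]`

`C1CC([CH2:4][CH2:2][O:7][CH:5]=[O:9])C1>>[OH:9][CH:5]=[O:7].C1CC([CH:4]=[CH2:2])C1`

The two reactions drawn here belong to one class: read from left to right, each is an ester pyrolysis (syn elimination of an acid from a carboxylic or carbonic ester).

The single change between the two structures is the group on C4: a 4-(methoxycarbonyl)phenyl group in the 4-(methoxycarbonyl)phenyl member, a cyclobutyl group in the cyclobutyl member. The 4-(methoxycarbonyl)phenyl group is a benzene ring with a methyl ester para to C4; the cyclobutyl group is a saturated four-membered carbon ring joined to C4 through one ring carbon. The rest of the drawing is common to the two molecules. Each is a formate ester: the methylene carbon C4, which holds H4, is bonded to the methylene carbon C2; C2 is bonded to the ester oxygen O7; and O7 is bonded to the formyl carbon C5, which carries the carbonyl oxygen O9.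

In both members, H4-O9 forms, while H4-C4 and C2-O7 break. C4-C2 rises to a double bond, O7-C5 rises to a double bond, and C5-O9 drops to a single bond. At the transition state, H4, C4, C2, O7, C5 and O9 form a ring of six atoms. The changed group sits directly on a reacting atom: C4 is the carbon whose bond to H4 breaks and which ends doubly bonded to C2. Each reaction gives formic acid, with the former H4 on O9, and an alkene: for the 4-(methoxycarbonyl)phenyl member, a styrene carrying the methyl ester para to the vinyl group; for the cyclobutyl member, vinylcyclobutane.

The two barriers have the same kind of zero: the reactant at its lowest located minimum; the barriers are given in electronic energy, all of them at B3LYP-D3(BJ)/def2-SVP; the energies in both media rest on the geometries optimised in the gas phase; no lower barrier is named where the two lie within 1.0 kcal/mol.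

In the gas phase one finds a barrier of 45.1 kcal/mol for the 4-(methoxycarbonyl)phenyl member and of 49.3 kcal/mol for the cyclobutyl member; the gap is 4.2 kcal/mol, and the lower barrier is the 4-(methoxycarbonyl)phenyl member's.

For the 4-(methoxycarbonyl)phenyl member the barrier in a conductor-like polarizable continuum model of acetonitrile is 45.1 kcal/mol, for the cyclobutyl member it is 48.8 kcal/mol; the gap is 3.7 kcal/mol, and the lower barrier is the 4-(methoxycarbonyl)phenyl member's.

The change from the gas phase to the conductor-like model of acetonitrile moves the 4-(methoxycarbonyl)phenyl member's barrier by 0.0 kcal/mol and the cyclobutyl member's by -0.5 kcal/mol; the gap between the two, counted as the cyclobutyl member's barrier less the 4-(methoxycarbonyl)phenyl member's, changes from +4.2 kcal/mol to +3.7 kcal/mol, by 0.5 kcal/mol.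

Among 157 counted pairs that 169 reactions of the class form, by size, the median move is 0.6 kcal/mol for a barrier and 0.6 kcal/mol for a gap, and eight gaps of ten move by 1.4 kcal/mol or less; 105 of the pairs have a gap that is called in the gas phase: in the conductor-like model of acetonitrile the order is kept in 99 of these, turned round in none and too close to call in 6; the count takes in this pair too.

Where a further pair of the class comes in, the gap in the conductor-like model of acetonitrile is usually found within 1.4 kcal/mol of the gap in the gas phase; a barrier by itself moves by 0.6 kcal/mol in the median, no further than a gap (0.6 kcal/mol); the 1.4 kcal/mol comes from the spread of the gaps' moves and says nothing of the error of the continuum model.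

With 0.5 kcal/mol, the move of this pair's gap lies within the allowance of 1.4 kcal/mol; the order of the two holds, with the 4-(methoxycarbonyl)phenyl member the lower in the gas phase as in the conductor-like model of acetonitrile.

How often such an estimate holds was counted on some computed cases of the class; for further cases it may hold less often.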